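`C1COC([C:9]([S:8][CH2:6][CH:4]=[CH2:1])=[CH2:2])O1`

Six atoms carry all the bond changes in this step: C1, C4, C6, S8, C9 and C2. In the starting sulfide `[CH2:1]=[CH:4][CH2:6][S:8][C:9](=[CH2:2])C1OCCO1` they lie in an open chain. An allyl group, C6 to C4 to C1, hangs on sulfur S8. The sulfur is bound to C9, and C9 holds a terminal methylene, C2, as well as the dioxolane ring, which takes no part in the change. At the saddle point these reacting atoms form a ring of six, and its shape is a chair.

The drawn structures tell what has to happen. C2-C1 forms, joining the two methylene ends. S8-C6 breaks, freeing the allyl carbon from sulfur. C9-S8 rises to a double bond, while C2-C9 drops to a single bond. On the allyl side C6-C4 rises to a double bond, while C4-C1 drops to a single bond. The result is the thioketone `C=CCCC(=S)C1OCCO1`, with the allyl group turned end for end and now bound through carbon.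

The saddle point and the minima on both sides were optimised at B3LYP-D3(BJ)/def2-SVP, and the other two levels are single points on those geometries. How high is the barrier at each of them? How does the energy of the thioketone stand against that of the sulfide? And by how much does each of the other levels differ from the geometry's own?

A word on conventions before the energies: what follows is electronic energy at B3LYP-D3(BJ)/def2-SVP in the gas phase wherever nothing else is named, with each barrier counted from the reactant at its lowest located minimum.

For the barrier, on the geometries optimised at B3LYP-D3(BJ)/def2-SVP, the saddle point's and those of the minima on both sides, the barrier in electronic energy above the reactant at its lowest located minimum in the gas phase comes to 18.0 kcal/mol at B3LYP-D3(BJ)/def2-SVP, 21.3 kcal/mol at M06-2X/6-31G(d) and 23.5 kcal/mol at ωB97X-D/def2-SVP.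

Now the reaction energies. The geometry's own level yields a -3.5 kcal/mol reaction energy in electronic energy between the separate, relaxed molecules of the two sides at B3LYP-D3(BJ)/def2-SVP in the gas phase. Next comes a -3.1 kcal/mol reaction energy in electronic energy between the separate, relaxed molecules of the two sides at M06-2X/6-31G(d)//B3LYP-D3(BJ)/def2-SVP in the gas phase. The third value is a -4.7 kcal/mol reaction energy in electronic energy between the separate, relaxed molecules of the two sides at ωB97X-D/def2-SVP//B3LYP-D3(BJ)/def2-SVP in the gas phase.

That leaves the shifts in the barrier, taken in the same order of levels. In electronic energy in the gas phase, the change from B3LYP-D3(BJ)/def2-SVP to M06-2X/6-31G(d)//B3LYP-D3(BJ)/def2-SVP raises the barrier, counted from the reactant at its lowest located minimum, by 3.3 kcal/mol. In electronic energy in the gas phase, the change from B3LYP-D3(BJ)/def2-SVP to ωB97X-D/def2-SVP//B3LYP-D3(BJ)/def2-SVP raises the barrier, counted from the reactant at its lowest located minimum, by 5.5 kcal/mol.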